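`[CH3:7][OH:6].COC[C:5](c1ccccn1)=[O:3]>>[CH2:7]=[O:6].COC[C@H:5](c1ccccn1)[OH:3]`

`[CH3:7][OH:6].COC[C:5](CC(C)C)=[O:3]>>[CH2:7]=[O:6].COC[C@H:5](CC(C)C)[OH:3]`

The two reactions shown share their class: either one, taken from left to right as drawn, is an uncatalysed transfer of two hydrogens from an alcohol to a carbonyl group.

In both reactions methanol stands on the left-hand side, beside a ketone whose carbonyl carbon C5 carries a methoxymethyl group, and formaldehyde stands on the right-hand side, beside a secondary alcohol. On the left-hand side of the 2-pyridyl member, the second substituent on C5 is a 2-pyridyl ring; on the left-hand side of the isobutyl member, it is an isobutyl group. The right-hand side of each reaction has two bonds that the left-hand side lacks: H7-C5 forms on the carbon of the ketone and H6-O3 forms on its oxygen. Two bonds of methanol are gone: H7-C7 breaks and O6-H6 breaks. C5-O3 drops to a single bond, and C7-O6 rises to a double bond. The changed group is that second substituent, and on both sides of each reaction it sits directly on C5, an atom whose bonds change. In the 2-pyridyl member, C5 is bonded to a ring carbon, and the ring nitrogen is bonded to that carbon. In the isobutyl member, C5 is bonded to a methylene carbon, and the branching carbon with its two methyl groups lies one atom further off.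

Two reaction energies within 1.0 kcal/mol of each other are too close to call; otherwise the more negative one is named as the lower; structures are not part of the comparison: reactants and products are those optimised at B3LYP-D3(BJ)/def2-SVP for both levels; right-hand side less left-hand side, taken between the separate, relaxed molecules of the two sides: that is either member's reaction energy; only the level changes; the reaction energies stay electronic and in the gas phase. At B3LYP-D3(BJ)/def2-SVP the 2-pyridyl member shows a reaction energy of 4.2 kcal/mol, the isobutyl member one of 5.8 kcal/mol; the difference comes to 1.6 kcal/mol, and the lower value belongs to the 2-pyridyl member. At B3LYP-D3(BJ)/def2-TZVP the reaction energy of the 2-pyridyl member is 5.7 kcal/mol and that of the isobutyl member 7.6 kcal/mol; the difference comes to 1.9 kcal/mol, and the lower value belongs to the 2-pyridyl member. The difference, the isobutyl member's reaction energy less the 2-pyridyl member's, is what a formal exchange would cost or give: the isobutyl member's reaction forwards together with the 2-pyridyl member's backwards. Between B3LYP-D3(BJ)/def2-SVP and B3LYP-D3(BJ)/def2-TZVP the shifts in reaction energy are +1.5 kcal/mol for the 2-pyridyl member, +1.8 kcal/mol for the isobutyl member: the difference goes from +1.6 kcal/mol to +1.9 kcal/mol, a change of 0.3 kcal/mol. From 225 reactions of this class 249 pairs were formed and counted: signs aside, the median is 1.0 kcal/mol for a reaction energy's shift and 0.4 kcal/mol for a difference's change, and 0.8 kcal/mol bounds the change in eight pairs out of ten; ranking is possible at B3LYP-D3(BJ)/def2-SVP for 157 pairs: at B3LYP-D3(BJ)/def2-TZVP the ranking comes out the same in 146, opposite in none, too close to call in 11; this pair is part of that count. If a further pair from the class is to be judged, the difference at B3LYP-D3(BJ)/def2-SVP serves as the estimate at B3LYP-D3(BJ)/def2-TZVP, to within 0.8 kcal/mol eight times out of ten; in 146 of the 157 ranked pairs the lower member stays the same; one reaction energy alone shifts by 1.0 kcal/mol in the median, at least double the 0.4 kcal/mol of a difference; what is measured is the change of level, not the error of either level. This pair: a change of 0.3 kcal/mol in the difference, within the 0.8 kcal/mol that covers eight pairs in ten; and the 2-pyridyl member keeps the lower reaction energy from B3LYP-D3(BJ)/def2-SVP to B3LYP-D3(BJ)/def2-TZVP.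

How often such an estimate holds was counted on some computed cases of the class; for further cases it may hold less often.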